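A: Start with the drawing, `C[CH:7](C)[C@:1](C)(N)[CH2:5][OH:8]`. C1 is a quaternary carbon that carries a methyl group, an amino group, the isopropyl carbon C7 and the methylene carbon C5. C5 in turn carries the hydroxyl oxygen O8.

B: And the product?

A: `C[CH:7](C)[CH2:5][C@:1](C)(N)[OH:8]`. The isopropyl group now sits on C5 and the hydroxyl group on C1. Two neighbouring substituents have changed places across the link between C1 and C5, which is still there.

B: Name the bonds, then.

A: C1-C7 breaks and C5-O8 breaks. C7-C5 forms and C1-O8 forms. The reacting atoms C1, C7, C5 and O8 make a ring of four atoms at the transition state.

B: What would somebody say who had only these drawings?

A: The forecaster reasoned that four bonds changing with no charge, solvent or catalyst to help should be very costly. It thought that the nitrogen lone pair could support C1 once the isopropyl group begins to leave, so that loosening C1-C7 should be the easiest opening move. It expected C1-C7 to lengthen before C7-C5 forms, with the alkyl group bridging C1 and C5 on the way.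

B: And the hydroxyl group?

A: The forecaster judged it a poor migrating group and expected the oxygen transfer to come on the far side of the saddle. From that the forecaster inferred a path in two stages, an alkyl shift on the way up and a hydroxyl shift on the way down. With one migration largely done and the other not begun, the saddle should sit midway, which the forecaster called central.

B: Then let us walk the path. Conventions before anything else.

A: On energies: unless something else is named, an energy here is an electronic energy at B3LYP-D3(BJ)/def2-SVP in the gas phase, and a barrier is counted from the minimum at the reactant end of the path. On the bonding measures: by bond order is meant the Wiberg bond order in the IAO basis, by charge the IAO charge.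

B: Where is the top, and how do the four bonds stand there?

A: Look at all four edges of the ring at once: at 46% of the stretch of the path in which the bonds change the electronic energy at B3LYP-D3(BJ)/def2-SVP in the gas phase is 90.6 kcal/mol above the minimum at the reactant end of the path, with C7-C5 at 2.12 Å (bond order 0.40), C1-O8 at 2.34 Å (0.12), C1-C7 at 2.36 Å (0.20), C5-O8 at 1.98 Å (0.35).

B: That is the summit of the path. What does the climb come to as a barrier?

A: The calculation finds a barrier of 90.6 kcal/mol in electronic energy above the minimum at the reactant end of the path at B3LYP-D3(BJ)/def2-SVP in the gas phase. A single-point energy on the same geometry yields a barrier of 93.3 kcal/mol in electronic energy above the minimum at the reactant end of the path at ωB97M-V/def2-TZVP//B3LYP-D3(BJ)/def2-SVP in the gas phase.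

B: How does the height compare with the drawing-board figure?

A: The blind forecast of 80.0 kcal/mol for the barrier in electronic energy above the minimum at the reactant end of the path at B3LYP-D3(BJ)/def2-SVP in the gas phase lies 10.6 kcal/mol under the calculated value.

B: And the location of the saddle?

A: On where it lies, the blind forecast that the transition state would be central holds: judged by how far the bond changes have come, the transition state is central.

B: Next I want the oxygen. It has to let go of one carbon and take hold of the other. Which of its two bonds moves when?

A: For the oxygen, along the path C5-O8 changes before C1-O8. Set against the alkyl departure, along the path C1-O8 lags behind C1-C7.

B: And the alkyl group's own two bonds?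

A: As to that sequence, the blind forecast that C1-C7 would change before C7-C5 along the path has the numbers leaning in its favour: they put C1-C7 ahead, though not by enough on every measure for a firm call.

B: Does the path fall into separate parts?

A: Regarding its shape, the forecast that the path would run in two stages does not hold: the path runs in one stage.

B: Then show me the product end. The bond to watch is the one between C1 and O8.

A: Near the close of the stretch the ring stands like this: at 99% of the stretch of the path in which the bonds change the electronic energy at B3LYP-D3(BJ)/def2-SVP in the gas phase is 21.0 kcal/mol above the minimum at the reactant end of the path, with C7-C5 at 1.53 Å (bond order 0.98), C1-O8 at 1.76 Å (0.74), C1-C7 at 2.55 Å (0.00), C5-O8 at 2.36 Å (0.02).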